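`C=[C:1](C[CH:8]=[C:6](N)N)[NH:9]N`

Which bonds have to be made and broken among C1, C6, C8 and N9 in `C=[C:1](C[CH:8]=[C:6](N)N)[NH:9]N>>C=[C:1]1C[CH:8]1[C:6](N)(N)[NH:9]N`? The steps classed with this one are steps that start from one molecule, taken from two public data sets and computed anew; they share one pattern of bonds with it: a carbon-carbon bond forms, a carbon-nitrogen bond forms, a carbon-nitrogen bond breaks and a carbon-carbon double bond becomes a single bond. The sorting looks at the changing bonds and at which of them share an atom, at nothing beyond in the molecule; the members hold up to 10 non-hydrogen atoms.

The reactant is an open chain with two carbon-carbon double bonds. C1 carries a terminal methylene group through one of them, a hydrazinyl group through N9, and a bridging methylene carbon that leads on to C8. C8 bears one hydrogen and is doubly bonded to C6, and C6 carries two amino groups. N9 bears one hydrogen and the terminal amino group of the hydrazinyl unit.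

Across the bridging carbon, C1-C8 forms. N9-C1 breaks and N9-C6 forms. C6-C8 drops to a single bond. At the saddle point the reacting atoms C1, C8, C6 and N9 form a ring of four atoms.

New in the product is a three-membered ring of C1, C8 and the bridging carbon. C1 now bears the ring bonds and its double bond to the terminal methylene group, and no nitrogen. C8 bears the ring bonds, one hydrogen and a single bond to C6. C6 is a saturated carbon with three nitrogens on it: the two amino groups and N9.

Counted from the minimum at the reactant end of the path: electronic energies, gas phase, geometries from B3LYP-D3(BJ)/def2-SVP throughout. This step's barrier is 77.5 kcal/mol at M06-2X/def2-TZVP and 76.6 kcal/mol at ωB97M-V/def2-TZVP: it moves by -0.9 kcal/mol. Among the 182 steps of its class computed alike the median move is -1.1 kcal/mol; between -2.2 kcal/mol and -0.2 kcal/mol lie eight of ten: this step lies inside that span. Take the barrier at M06-2X/def2-TZVP of a next step computed alike and add the median of its class; the barrier at ωB97M-V/def2-TZVP should lie within 1.1 kcal/mol of that: it held in eight of ten or more of these steps. This step's own barriers, 77.5 kcal/mol at M06-2X/def2-TZVP and 76.6 kcal/mol at ωB97M-V/def2-TZVP, differ by 0.9 kcal/mol; adding the median gives 76.4 kcal/mol and leaves 0.2 kcal/mol: within the allowance. The 182 steps counted include this step.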